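`[CH:9]#[CH:7].c1cncc([S:1][OH:2])c1>>c1cncc([S@:1]([CH:7]=[CH2:9])=[O:2])c1`

`[CH:9]#[CH:7].N#CC[S:1][OH:2]>>N#CC[S@@:1]([CH:7]=[CH2:9])=[O:2]`

As drawn, from left to right, either reaction is a syn addition of a sulfenic acid to an alkyne over five centres, giving the vinyl sulfoxide.

Both reactions share one alkyne, ethyne, whose carbons C7 and C9 are joined by a triple bond and each carry one hydrogen. Both also share the reacting unit of the partner, a sulfenic acid, in which S1 bears O2 and O2 bears H2. In the 3-pyridyl member and the cyanomethyl member alike, two bonds form and one breaks: C7-S1 forms, C9-H2 forms and O2-H2 breaks. C9-C7 is a triple bond in the alkyne and a double bond in the product. O2 stays on S1, and the sulfur-oxygen bond is drawn single in the acid and double in the product. The one group that is changed stands directly on S1, an atom that takes up a new bond. In the 3-pyridyl member, S1 is bonded to a carbon of a pyridine ring. That ring has six atoms, one of them nitrogen. One ring carbon stands between the nitrogen and the carbon on S1. In the cyanomethyl member, S1 is bonded to a methylene carbon that carries the cyano group. Each product is a vinyl sulfoxide: S1 bears O2, the changed group and a vinyl group, with C7 as the vinyl carbon on sulfur and C9 as the methylene end.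

All barriers here are electronic energies from one level, B3LYP-D3(BJ)/def2-SVP; the energies in both media rest on the geometries optimised in the gas phase; both members' barriers are counted from the separated molecules; two barriers that lie 1.0 kcal/mol or less apart count as too close to call.

The 3-pyridyl member comes to a barrier of 8.1 kcal/mol in the gas phase, the cyanomethyl member to one of 10.4 kcal/mol, a gap of 2.3 kcal/mol with the 3-pyridyl member as the lower.

In a conductor-like polarizable continuum model of acetonitrile, the 3-pyridyl member has a barrier of 11.7 kcal/mol and the cyanomethyl member one of 12.3 kcal/mol; at 0.6 kcal/mol apart the two are too close to call.

The 3-pyridyl member's barrier moves by +3.6 kcal/mol from the gas phase to the conductor-like model of acetonitrile, the cyanomethyl member's by +1.9 kcal/mol; with its sign, as the cyanomethyl member's barrier less the 3-pyridyl member's, the gap reads +2.3 kcal/mol and then +0.6 kcal/mol: a move of 1.7 kcal/mol.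

Taking the counted pairs of the class together, 274 pairs of 197 reactions, the same change of medium moves a barrier by 3.0 kcal/mol in the median and a pair's gap by 0.3 kcal/mol, sizes without sign; eight of ten gaps move by 0.8 kcal/mol or less; where the gap is called in the gas phase, in 119 pairs, the order holds in the conductor-like model of acetonitrile in 99, turns in none and is too close to call in 20; this pair is one of those counted.

When a further pair of the class is taken up, what the gap is in the gas phase serves as the estimate in the conductor-like model of acetonitrile, and eight of ten stay within 0.8 kcal/mol of that; against a gap's 0.3 kcal/mol, a barrier's own median move is 3.0 kcal/mol: twice as much or more; what is counted is what the change of medium does to a pair's gap, not the error of the continuum model.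

Worked on this pair: a move of 1.7 kcal/mol, beyond the allowance of 0.8 kcal/mol; the 3-pyridyl member has the lower barrier in the gas phase; in the conductor-like model of acetonitrile the two are too close to call.

How often such an estimate holds was counted on some computed cases of the class; for further cases it may hold less often.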